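`FC(F)(F)[C:7]#[N+:3][N-:1]c1ccccc1.[CH2:2]=[O:8]`

The ring of atoms in which the bonds change has five members at the saddle point, C7, N3, N1, C2 and O8 in that order around it, in the reaction `FC(F)(F)[C:7]#[N+:3][N-:1]c1ccccc1.[CH2:2]=[O:8]>>FC(F)(F)[C:7]1=[N:3][N:1](c2ccccc2)[CH2:2][O:8]1`. As drawn, from left to right, this step is a 1,3-dipolar cycloaddition of a nitrile imine to a carbonyl group. The nitrile imine is `FC(F)(F)[C:7]#[N+:3][N-:1]c1ccccc1`, a chain that runs from C7 through N3 to N1. C7 carries a trifluoromethyl group and is joined to N3 by a triple bond. N3 bears the formal positive charge and has no substituent beyond its two neighbours in the chain. N1 bears the formal negative charge and a phenyl group. The carbonyl partner is formaldehyde, `[CH2:2]=[O:8]`: C2 carries two hydrogens, O8 carries no substituent, and a double bond joins the two atoms. The two ends of the chain are the atoms that bond to the carbonyl group. Two new bonds form in this step: C7-O8 joins the carbon end of the chain to the carbonyl oxygen, and N1-C2 joins the nitrogen end to the carbonyl carbon. In the same step O8-C2 drops to a single bond, and C7-N3, a triple bond in the nitrile imine, is a double bond in the product. N3-N1 is drawn as a single bond on both sides of the reaction. The bonds to fluorine, to hydrogen and within the phenyl group are absent from the list of changes. The product, `FC(F)(F)[C:7]1=[N:3][N:1](c2ccccc2)[CH2:2][O:8]1`, is a neutral five-membered ring without formal charges, in which C7 now bears the trifluoromethyl group, O8 and a double bond to N3, while N1 bears the phenyl group and C2 its two hydrogens between N1 and O8. In this class two molecules meet at the saddle point; level, geometries and harmonic frequencies: B3LYP-D3(BJ)/def2-SVP, gas phase; both barriers count from the separated molecules. Added here is the change in zero-point energy, the energy that a molecule's vibrations keep even at absolute zero. A correction of +1.7 kcal/mol leads from 2.7 kcal/mol in electronic energy to 4.4 kcal/mol with zero-point energy. 39 reactions of the class are counted: their median correction is +1.4 kcal/mol, and four of five run from +0.8 kcal/mol to +1.9 kcal/mol. Among these reactions a correction of +1.4 kcal/mol brought the electronic barrier to the one with zero-point energy, within a margin of 0.6 kcal/mol, in at least four cases in five. Here: 2.7 kcal/mol plus 1.4 kcal/mol makes 4.1 kcal/mol, against 4.4 kcal/mol computed: 0.3 kcal/mol apart, inside the margin.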